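What sits on the reacting atoms? In `C[C@@:7]1(C(F)F)[CH:4]=[CH:5][O:3]1>>C/[C:7](C(F)F)=[CH:4]/[CH:5]=[O:3]`, a methyl group and a difluoromethyl group sit on C7. The same carbon is also bonded to O3 and C4, so it has four different neighbours, and its configuration is fixed in the drawing. The carbon of the difluoromethyl group bears two fluorines and one hydrogen. C4 and C5 each carry a single hydrogen. O3 carries no substituent: its only neighbours are C5 and C7.

What is the molecule on the left? It is a four-membered ring of one oxygen and three carbons, with a carbon-carbon double bond inside the ring. Going round, O3 is bonded to C5, C5 to C4, C4 to C7, and C7 back to O3.

What is the molecule on the right? It is an open chain with the same atoms, so the two molecules are isomers. O3 now stands at one end as the oxygen of an aldehyde, and C5 is the aldehyde carbon. C4 links C5 to C7, and C7 still bears the methyl group and the difluoromethyl group. The product is drawn as a single double-bond isomer.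

The step drawn here, read from left to right, is a four-electron ring opening of a 2H-oxete.

Which bonds change? O3-C7 breaks, and it is the only bond drawn as lost. O3-C5 rises to a double bond. C4-C7 rises to a double bond. C5-C4 drops to a single bond. No new pair of atoms is joined, since the three links that remain in the chain all stood in the ring already.

What stays as it was? The bonds from C7 to the methyl group and to the difluoromethyl group are absent from the list of changing bonds, and so are the bonds to the hydrogens on C4 and C5. C7 does change its surroundings, though: it has four neighbours on the left and three on the right, so the configuration drawn at that carbon is gone in the product.

What remains to be settled? One bond breaks and three change their order on the way from ring to chain, and the open question is where on that path the saddle point lies.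

Energies are electronic, at B3LYP-D3(BJ)/def2-SVP in the gas phase, counted from the minimum at the reactant end of the path; how far a bond has come means the share made of its change in Wiberg bond order between the path's two ends. This step's barrier is 24.8 kcal/mol and its reaction energy -24.9 kcal/mol. At the saddle point O3-C7 measures 2.02 Å (bond order 0.46).

At the saddle point the breaking bond has come 52% of its way; its class, 209 steps computed alike, has a median of 48%, with eight of ten from 45% to 57%: this step lies inside that span. Halved at the median of their reaction energies, -27.6 kcal/mol, these steps show a median of 48% at the saddle points of the more downhill half and of 50% in the other half: 2 points apart, the more downhill half the less far along, but step by step the tie is weak (a correlation of +0.23 between reaction energy and progress; under +0.50): in this class the two halves do not part clearly; this step is of the less downhill half. Three classes computed alike, in the order of their median reaction energies, each with that median and with the median of how far the bonds have come at its saddle points: 78 steps of the kind a Diels-Alder reaction with an alkyne as the dienophile: -54.9 kcal/mol, 29%; this step's own class, 209 steps: -27.6 kcal/mol, 48%; 128 steps of the kind a loss of dihydrogen from a five-membered ring (a 1,4-elimination across the ring): +10.1 kcal/mol, 47%. A next step of this step's class has 9 points to allow for around the class's median: eight of ten or more of its steps keep within that.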